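A: In `COC(=O)[C@H:1](F)[CH2:4][O:2][C:6](SC)=[S:8]>>COC(=O)[C:1](F)=[CH2:4].CS[C:6](=[O:2])[SH:8]`, the bonds to name are these: H1-S8 forms, while H1-C1 and C4-O2 break.

B: What else changes in the drawing?

A: C1-C4 rises to a double bond, O2-C6 rises to a double bond, and C6-S8 drops to a single bond.

B: What is the step called?

A: As drawn, from left to right, this step is a Chugaev elimination.

B: And the shape of its saddle point?

A: At the transition state the reacting atoms form a ring of six atoms.

B: How high does that saddle point stand, and which of its numbers do we call "the barrier"?

A: We need a convention for that: unless something else is named, an energy here is an electronic energy at ωB97M-V/def2-TZVP on geometries from B3LYP-D3(BJ)/def2-SVP in the gas phase and a barrier is counted from the reactant at its lowest located minimum. The calculation then gives a 46.1 kcal/mol barrier in electronic energy above the reactant at its lowest located minimum at ωB97M-V/def2-TZVP//B3LYP-D3(BJ)/def2-SVP in the gas phase.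

B: And with zero-point energy?

A: The same saddle point carries a 40.8 kcal/mol barrier in electronic energy with zero-point energy above the reactant at its lowest located minimum at ωB97M-V/def2-TZVP//B3LYP-D3(BJ)/def2-SVP in the gas phase.

B: What is the enthalpy of activation?

A: The enthalpy of activation is the enthalpy of the transition state minus the enthalpy of the reactant. Here the step has a 40.9 kcal/mol barrier in enthalpy above the reactant at its lowest located minimum at ωB97M-V/def2-TZVP//B3LYP-D3(BJ)/def2-SVP in the gas phase.

B: Free energy next?

A: The step comes out with a 41.2 kcal/mol barrier in free energy (harmonic, 1 atm) above the reactant at its lowest located minimum at ωB97M-V/def2-TZVP//B3LYP-D3(BJ)/def2-SVP in the gas phase.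

B: The low modes and the standard state are still open. What do they give?

A: The treatment of the low modes yields a 40.9 kcal/mol barrier in free energy (low modes after Grimme, 1 atm) above the reactant at its lowest located minimum at ωB97M-V/def2-TZVP//B3LYP-D3(BJ)/def2-SVP in the gas phase. The other standard state yields a 41.2 kcal/mol barrier in free energy (harmonic, 1 M) above the reactant at its lowest located minimum at ωB97M-V/def2-TZVP//B3LYP-D3(BJ)/def2-SVP in the gas phase. With both of these settings, the step shows a 40.9 kcal/mol barrier in free energy (low modes after Grimme, 1 M) above the reactant at its lowest located minimum at ωB97M-V/def2-TZVP//B3LYP-D3(BJ)/def2-SVP in the gas phase.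

B: Now keep the geometries and swap the method. What comes out?

A: The barrier in electronic energy above the reactant at its lowest located minimum in the gas phase, always with the saddle point and the minima on both sides as optimised at B3LYP-D3(BJ)/def2-SVP, comes to 39.9 kcal/mol at B3LYP-D3(BJ)/def2-SVP, 41.4 kcal/mol at B3LYP-D3(BJ)/6-31G(d), 47.5 kcal/mol at M06-2X/6-311+G(d,p), 48.4 kcal/mol at M06-2X/def2-TZVP and 46.1 kcal/mol at ωB97M-V/def2-TZVP.

B: And set against the level of the geometries?

A: From B3LYP-D3(BJ)/def2-SVP to B3LYP-D3(BJ)/6-31G(d)//B3LYP-D3(BJ)/def2-SVP the barrier, counted from the reactant at its lowest located minimum, rises by 1.5 kcal/mol; both barriers are in electronic energy in the gas phase. Next, from B3LYP-D3(BJ)/def2-SVP to M06-2X/6-311+G(d,p)//B3LYP-D3(BJ)/def2-SVP the barrier, counted from the reactant at its lowest located minimum, rises by 7.6 kcal/mol; both barriers are in electronic energy in the gas phase. Likewise, from B3LYP-D3(BJ)/def2-SVP to M06-2X/def2-TZVP//B3LYP-D3(BJ)/def2-SVP the barrier, counted from the reactant at its lowest located minimum, rises by 8.5 kcal/mol; both barriers are in electronic energy in the gas phase.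

B: What about a continuum medium?

A: Take acetonitrile: at B3LYP-D3(BJ)/def2-SVP, in electronic energy, a conductor-like polarizable continuum model of acetonitrile in place of the gas phase moves the barrier, counted from the reactant at its lowest located minimum, by 0.3 kcal/mol: the two values count as about the same. With its other model, at B3LYP-D3(BJ)/def2-SVP, in electronic energy, the SMD (solvation model based on density) continuum model of acetonitrile in place of the gas phase moves the barrier, counted from the reactant at its lowest located minimum, by 0.3 kcal/mol: the two values count as about the same.

B: And toluene?

A: At B3LYP-D3(BJ)/def2-SVP, in electronic energy, a conductor-like polarizable continuum model of toluene in place of the gas phase moves the barrier, counted from the reactant at its lowest located minimum, by 0.2 kcal/mol: the two values count as about the same. With its other model, at B3LYP-D3(BJ)/def2-SVP, in electronic energy, the SMD (solvation model based on density) continuum model of toluene in place of the gas phase moves the barrier, counted from the reactant at its lowest located minimum, by 0.2 kcal/mol: the two values count as about the same.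

B: Where does the step lead?

A: The path has a 3.1 kcal/mol reaction energy in electronic energy between the minima at the two ends of the path at B3LYP-D3(BJ)/def2-SVP in the gas phase. It also has a 6.0 kcal/mol reaction energy in electronic energy between the minima at the two ends of the path at ωB97M-V/def2-TZVP//B3LYP-D3(BJ)/def2-SVP in the gas phase.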